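I start with what the forecaster had. It saw the structures, the bonds that change, the level, the medium and what was asked. It saw no number of the calculation. I have to stand where it stood, so I write the drawing down and read it.

`[CH2:8]=[S+:6][O-:4].O=C/[CH:5]=[CH:3]/c1ccco1>>O=C[C@H:5]1[CH2:8][S:6][O:4][C@@H:3]1c1ccco1`

As drawn, from left to right, this step is a 1,3-dipolar cycloaddition of a sulfine (a thiocarbonyl oxide) to an alkene.

Partner A is `[CH2:8]=[S+:6][O-:4]`, which bears O4, S6 and C8, and partner B is `O=C/[CH:5]=[CH:3]/c1ccco1`, which bears C3 and C5.

I count atoms. Partner A brings three atoms to the new ring: O4, S6 and C8. Partner B brings two: C3 and C5. The formyl group stands on C5. The furan ring stands on C3. C8 is a methylene end, bonded to S6, and S6 is bonded to O4. Two bonds form: C8-C5 and O4-C3. C8-S6 drops to a single bond. C5-C3 drops to a single bond. The product holds a five-membered ring, with C5, C8, S6, O4 and C3 in turn. That is all the drawing gives me.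

Now the forecaster's reasoning, in order. The forecaster reasoned that the sulfine would be a reactive dipole and that the aldehyde would activate the enal. It expected a real climb from the complex since both partners would have to distort and the enal would lose its conjugation with the furyl ring. It thought C8-C5 should be the tighter of the two forming bonds at the transition state, since it took C8, probably wrongly, for the nucleophilic end of the dipole, which in a sulfine is more likely the oxygen, and mistook C5, next to the aldehyde, for the electrophilic carbon, which in this enal is C3. It expected O4-C3 to stay the longer one, since oxygen would, on that probably mistaken view of the sulfine, be the less nucleophilic end and the furyl ring should stabilise partial positive character at C3. It guessed a figure for the climb and for each of the two lengths. The forecaster pictured both bonds still far from their final lengths. It concluded that the transition state would stand midway along the path, neither early nor late.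

I turn to the calculation and take one thing at a time. What kind of path is it? The path runs in one stage. At the transition state the reacting atoms form a ring of five atoms, in the endo shape, with the formyl group s-cis to the reacting double bond beside it. This saddle point has a single imaginary frequency of 383i cm-1. In that motion, of the stretching of the two forming bonds in the imaginary mode, C8-C5 makes up 73%.

Lengths come next. The optimised structure has C8-C5 measuring 2.12 Å at the transition state. The forecast of 2.20 Å for C8-C5 came out 0.08 Å too long, which counts as a hit. I move to the other forming bond, which shows O4-C3 measuring 2.21 Å. The forecast of 2.40 Å for O4-C3 came out 0.19 Å too long. At the other end of the path I find C8-C5 measuring 1.53 Å at the product end of the path and O4-C3 measuring 1.45 Å.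

I want bond orders as well. Bond orders are Wiberg bond orders in the IAO basis, at B3LYP-D3(BJ)/def2-SVP. The saddle point carries a C8-C5 bond order of 0.42 at the transition state and an O4-C3 bond order of 0.30. Around the new bonds I read a C8-S6 bond order of 1.33, a C5-C3 bond order of 1.33 and an S6-O4 bond order of 1.15.

How far have the bonds come? C8-C5 stands at 42% of its change in bond order, and O4-C3 stands at 31% of its change in bond order. On average the two forming bonds stand at 37% of their change in bond order. The blind forecast that the transition state would be central does not hold: this is an early transition state.

I look at the frontier orbitals next. Partner A has the HOMO of partner A at -7.3 eV at B3LYP-D3(BJ)/def2-SVP and the LUMO of partner A at -2.3 eV at B3LYP-D3(BJ)/def2-SVP. Partner B has the HOMO of partner B at -6.3 eV at B3LYP-D3(BJ)/def2-SVP and the LUMO of partner B at -2.3 eV at B3LYP-D3(BJ)/def2-SVP. Across the two partners, the gap from the HOMO of partner A to the LUMO of partner B at B3LYP-D3(BJ)/def2-SVP, 4.9 eV, is larger than the gap from the HOMO of partner B to the LUMO of partner A at B3LYP-D3(BJ)/def2-SVP, 4.0 eV.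

That leaves the energies. Energies are given in electronic energy at ωB97M-V/def2-TZVP//B3LYP-D3(BJ)/def2-SVP in the gas phase, unless something else is named, and a barrier is counted from the complex of the two partners. The whole step comes to a -23.0 kcal/mol reaction energy in electronic energy between the minima at the two ends of the path at ωB97M-V/def2-TZVP//B3LYP-D3(BJ)/def2-SVP in the gas phase.

What does the climb cost, piece by piece? The 15.0 kcal/mol of electronic energy to distort partner A, the 8.5 kcal/mol of electronic energy to distort partner B and the electronic interaction energy of -17.7 kcal/mol between them add up to the barrier of 5.8 kcal/mol in electronic energy above the separated molecules at B3LYP-D3(BJ)/def2-SVP in the gas phase.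

One figure remains, the climb from the complex. The calculation arrives at a barrier of 21.9 kcal/mol in electronic energy above the complex of the two partners at ωB97M-V/def2-TZVP//B3LYP-D3(BJ)/def2-SVP in the gas phase. The blind forecast of 13.5 kcal/mol for the barrier in electronic energy above the complex of the two partners at ωB97M-V/def2-TZVP//B3LYP-D3(BJ)/def2-SVP in the gas phase came out 8.4 kcal/mol too low.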